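Start with what hangs on the reacting atoms. In `C[N:5]=[C:3]=[N:10]C(F)(F)F` the central carbon C3 sits between two nitrogens: N5 carries a methyl group and N10 carries a trifluoromethyl group. In `[O:6]=[CH:1][OH:8]`, formic acid, C1 carries one hydrogen and two oxygens, the doubly bound O6 and O8, which holds the hydrogen H8.

The change as drawn is `C[N:5]=[C:3]=[N:10]C(F)(F)F.[O:6]=[CH:1][OH:8]>>C/[N:5]=[C:3](/[NH:10]C(F)(F)F)[O:6][CH:1]=[O:8]`. As drawn, from left to right, this step is an addition of a carboxylic acid to a carbodiimide over a ring of six, giving the O-acylisourea.

Reading across the arrow, N10-H8 forms, C3-O6 forms and O8-H8 breaks. C1-O8 rises to a double bond, while O6-C1 and N10-C3 each drop to a single bond. H8 ends up on the nitrogen with the trifluoromethyl group.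

The saddle point and the minima on both sides were optimised at B3LYP-D3(BJ)/def2-SVP, and every other level here is a single point on those structures. How high is the barrier at the geometry's own level? What do the other levels give for it, and what do they give for the reaction energy?

What follows is electronic energy at B3LYP-D3(BJ)/def2-SVP in the gas phase, with each barrier counted from the complex of the two partners, wherever nothing else is named. The calculation gives the step a 17.1 kcal/mol barrier above the complex of the two partners, in electronic energy at B3LYP-D3(BJ)/def2-SVP in the gas phase. The first single point gives a 19.0 kcal/mol barrier above the complex of the two partners, in electronic energy at M06-2X/6-31G(d)//B3LYP-D3(BJ)/def2-SVP in the gas phase. The same functional with a second basis set gives a 20.8 kcal/mol barrier above the complex of the two partners, in electronic energy at M06-2X/6-311+G(d,p)//B3LYP-D3(BJ)/def2-SVP in the gas phase. Next comes a 17.0 kcal/mol barrier above the complex of the two partners, in electronic energy at PBE0-D3(BJ)/def2-TZVP//B3LYP-D3(BJ)/def2-SVP in the gas phase. The last two single points give an 18.4 kcal/mol barrier above the complex of the two partners, in electronic energy at ωB97X-D/def2-SVP//B3LYP-D3(BJ)/def2-SVP in the gas phase and a 19.6 kcal/mol barrier above the complex of the two partners, in electronic energy at ωB97M-V/def2-TZVP//B3LYP-D3(BJ)/def2-SVP in the gas phase.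

Now the other end of the path. The optimised structures themselves give a reaction energy of -2.7 kcal/mol between the minima at the two ends of the path, in electronic energy at B3LYP-D3(BJ)/def2-SVP in the gas phase. The first two single points give a reaction energy of -8.0 kcal/mol between the minima at the two ends of the path, in electronic energy at M06-2X/6-31G(d)//B3LYP-D3(BJ)/def2-SVP in the gas phase and a reaction energy of -2.7 kcal/mol between the minima at the two ends of the path, in electronic energy at M06-2X/6-311+G(d,p)//B3LYP-D3(BJ)/def2-SVP in the gas phase. Next comes a reaction energy of -4.3 kcal/mol between the minima at the two ends of the path, in electronic energy at PBE0-D3(BJ)/def2-TZVP//B3LYP-D3(BJ)/def2-SVP in the gas phase. The last two give a reaction energy of -5.4 kcal/mol between the minima at the two ends of the path, in electronic energy at ωB97X-D/def2-SVP//B3LYP-D3(BJ)/def2-SVP in the gas phase and a reaction energy of -3.9 kcal/mol between the minima at the two ends of the path, in electronic energy at ωB97M-V/def2-TZVP//B3LYP-D3(BJ)/def2-SVP in the gas phase.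

How far does each single point stand from the geometry's own level for the barrier? With B3LYP-D3(BJ)/def2-SVP as the reference, M06-2X/6-31G(d)//B3LYP-D3(BJ)/def2-SVP gives a barrier, counted from the complex of the two partners, that is 1.9 kcal/mol higher, in electronic energy in the gas phase. For the second basis set, with B3LYP-D3(BJ)/def2-SVP as the reference, M06-2X/6-311+G(d,p)//B3LYP-D3(BJ)/def2-SVP gives a barrier, counted from the complex of the two partners, that is 3.7 kcal/mol higher, in electronic energy in the gas phase. For the next level, with B3LYP-D3(BJ)/def2-SVP as the reference, PBE0-D3(BJ)/def2-TZVP//B3LYP-D3(BJ)/def2-SVP moves the barrier, counted from the complex of the two partners, by no more than 0.1 kcal/mol, in electronic energy in the gas phase: the two values count as about the same. In the same way, with B3LYP-D3(BJ)/def2-SVP as the reference, ωB97X-D/def2-SVP//B3LYP-D3(BJ)/def2-SVP gives a barrier, counted from the complex of the two partners, that is 1.3 kcal/mol higher, in electronic energy in the gas phase. Finally, with B3LYP-D3(BJ)/def2-SVP as the reference, ωB97M-V/def2-TZVP//B3LYP-D3(BJ)/def2-SVP gives a barrier, counted from the complex of the two partners, that is 2.5 kcal/mol higher, in electronic energy in the gas phase.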